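The reacting atoms of `Clc1ccc(/[CH:6]=[S+:5]/[O-:2])cc1` form a chain: C6 is doubly bonded to S5, S5 carries a formal positive charge, and the terminal O2 carries a formal negative charge. C6 bears one hydrogen and a chloroaryl ring. The alkyne `C[C:9]#[C:3]CO` has a triple bond between C3 and C9, with a methyl group on C9 and a hydroxymethyl group on C3. The two ends of the chain, C6 and O2, can add across this triple bond in two orientations, and both close a ring of five atoms from C6, S5, O2, C3 and C9.

Path 1 runs as `Clc1ccc(/[CH:6]=[S+:5]/[O-:2])cc1.C[C:9]#[C:3]CO>>C[C:9]1=[C:3](CO)[O:2][S:5][C@@H:6]1c1ccc(Cl)cc1`: C6-C9 forms and O2-C3 forms, and the product is `C[C:9]1=[C:3](CO)[O:2][S:5][C@@H:6]1c1ccc(Cl)cc1`. Here the aryl-bearing C6 is bonded to the methyl-bearing C9, and O2 is bonded to the carbon with the hydroxymethyl group. Path 2 runs as `Clc1ccc(/[CH:6]=[S+:5]/[O-:2])cc1.C[C:9]#[C:3]CO>>C[C:9]1=[C:3](CO)[C@@H:6](c2ccc(Cl)cc2)[S:5][O:2]1`: C6-C3 forms and O2-C9 forms, and the product is `C[C:9]1=[C:3](CO)[C@@H:6](c2ccc(Cl)cc2)[S:5][O:2]1`. In this ring the aryl ring and the hydroxymethyl group sit on adjacent ring carbons. On both paths C6-S5 drops to a single bond and C3-C9 drops to a double bond.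

The forecaster reasoned that the hydroxymethyl group would polarise the triple bond only slightly. The forecaster argued that path 1 would keep the aryl ring away from the hydroxymethyl group. It reasoned that path 2 would place these groups on adjacent ring carbons at a small cost. The forecaster thought that on path 1 the hydroxyl group could reach O2 in a compact contact and steady that transition state. It reasoned that on path 2 the hydroxyl group would stand one carbon further from O2, with a looser contact. The forecaster judged that both effects would point the same way and would be small. The forecaster expected that path 1 would have the lower barrier by a small margin.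

Energies are given in electronic energy at ωB97M-V/def2-TZVP//B3LYP-D3(BJ)/def2-SVP in the gas phase, unless something else is named, and a barrier is counted from the separated molecules. On the order of the two barriers, the blind forecast that path 1 would have the lower barrier holds: the barrier in electronic energy above the separated molecules at ωB97M-V/def2-TZVP//B3LYP-D3(BJ)/def2-SVP in the gas phase on path 2, 17.7 kcal/mol, is higher than that on path 1, 15.4 kcal/mol. The blind forecast of 1.5 kcal/mol for the gap by which path 1 would lie below the other, both barriers taken in electronic energy above the separated molecules at ωB97M-V/def2-TZVP//B3LYP-D3(BJ)/def2-SVP in the gas phase, came out 0.8 kcal/mol too small, which counts as a hit. Path 1 is favoured over path 2, of the paths computed, and the barrier in electronic energy above the separated molecules at ωB97M-V/def2-TZVP//B3LYP-D3(BJ)/def2-SVP in the gas phase of path 2 lies 2.3 kcal/mol above that of path 1.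

The next question concerns the two saddle points, each with its ring of five reacting atoms. Bond orders are Wiberg bond orders in the IAO basis, at B3LYP-D3(BJ)/def2-SVP. On path 1, C6-C9 has covered 39% of the way to its product bond order at the transition state of path 1, and O2-C3 has covered 24% of the way to its product bond order. On path 2, C6-C3 has covered 33% of the way to its product bond order at the transition state of path 2, and O2-C9 has covered 26% of the way to its product bond order. Setting the two paths side by side, the mean share of their change in bond order that the two forming bonds have made at the transition state of path 1, 31%, and that at the transition state of path 2, 30%, are about the same. The transition state is early in both paths. As for synchronicity, the synchronicity at the transition state of path 2, 0.87, is larger than that at the transition state of path 1, 0.77. For the two ring products, the reaction energy in electronic energy between the separate, relaxed molecules of the two sides at ωB97M-V/def2-TZVP//B3LYP-D3(BJ)/def2-SVP in the gas phase on path 2, -54.4 kcal/mol, is lower than that on path 1, -52.8 kcal/mol. A second pair of barriers completes the comparison: the barrier in electronic energy above the separated molecules at B3LYP-D3(BJ)/def2-SVP in the gas phase on path 2, 8.3 kcal/mol, is higher than that on path 1, 4.0 kcal/mol.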